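I start with what the forecaster could see, and what not. It saw the drawn structures, the list of bonds that change, the method and the medium. It saw no energy, no length, no bond order from the calculation. I put myself in the same place and read the drawing.

The reactant is `[H]/[N:8]=[CH:5]/N(N)C(=O)N[CH:2]=O`. It is an open chain. At one end sits an imine, with N8 doubly bonded to C5. At the other end sits a formyl group, in which C2 carries an oxygen and H2. Between the two ends run a nitrogen bearing an amino group, a carbonyl carbon and one further nitrogen.

The product is `NN1C(=O)N[C:2](=O)[NH:8][CH2:5]1`. Now there is a six-membered ring. N8-C2 forms and closes it. C2-H2 breaks. C5-H2 forms, so C5 ends up as a methylene carbon. C5-N8 drops to a single bond. I check the reacting atoms: C2, H2, C5 and N8. They make a ring of four atoms at the saddle point. That is all the drawing tells me.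

What did the forecaster make of this? The forecaster pictured one closure in which the hydrogen shift and the ring bond would share a compact four-centre arrangement. It reasoned that such a transfer would be geometrically awkward, so orbital overlap should be poor and the climb costly. The forecaster judged the imine nitrogen a weak nucleophile, and it thought the formyl carbon would be deactivated by its amide neighbour. Nothing on the chain was expected to bring the cost down. For the geometry, the forecaster expected the ring bond to be only partly made at the saddle point. It expected the travelling hydrogen to be shared about evenly between its two carbons. The forecaster assumed some release of energy overall, and it reasoned that this would keep the transition state central.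

Now the calculation, one item at a time. I take the geometry before anything else, and I begin with the bond that closes the ring. The optimised saddle point has N8-C2 at 1.51 Å at the transition state. On this distance, the forecast of 1.80 Å for N8-C2 came out 0.29 Å too long. For reference, the finished ring shows N8-C2 at 1.37 Å at the product end of the path.

Next the hydrogen. Where does H2 sit? On the side it is leaving, the computed structure has C2-H2 at 1.46 Å at the transition state, against C2-H2 at 1.11 Å at the reactant end of the path. On the side it is heading for, I find C5-H2 at 1.80 Å at the transition state. The forecast of 1.45 Å for C5-H2 came out 0.35 Å too short. H2 is shared less evenly than the forecaster expected, and sits closer to C2 than to C5.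

Lengths are one measure. I want a second one, and it needs a convention: charges are IAO charges and bond orders are Wiberg bond orders in the IAO basis, at B3LYP-D3(BJ)/def2-SVP. With that fixed, I go through the bonds. N8-C2 has made 71% of its change in bond order at the transition state. C2-H2 has made 46% of its change in bond order. C5-H2 has made 27% of its change in bond order. Between the ring bond and the new bond to hydrogen, the bond order of N8-C2 at the transition state, 0.82, is larger than that of C5-H2, 0.25. The former double bond of the imine stands at a bond order of 1.17 for C5-N8 at the transition state. I also look at the hydrogen itself, which carries a charge of 0.11 e on H2 at the reactant end of the path and a charge of -0.13 e on H2 at the transition state.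

How far along is the whole event? The three forming and breaking bonds have made 48% of their change in bond order on average. As to where the saddle point lies, the blind forecast that the transition state would be central holds: the saddle point is central.

Only the energy is left. I fix the bookkeeping: barriers are counted from the minimum at the reactant end of the path; unless something else is named they are given in electronic energy, in the gas phase, at ωB97M-V/def2-TZVP//B3LYP-D3(BJ)/def2-SVP. Across the whole step the calculation gives a reaction energy of -26.9 kcal/mol in electronic energy between the minima at the two ends of the path at ωB97M-V/def2-TZVP//B3LYP-D3(BJ)/def2-SVP in the gas phase. How high is the climb to the four-atom ring? It comes out as a 61.5 kcal/mol barrier in electronic energy above the minimum at the reactant end of the path at ωB97M-V/def2-TZVP//B3LYP-D3(BJ)/def2-SVP in the gas phase. Against that figure, the blind forecast of 43.0 kcal/mol for the barrier in electronic energy above the minimum at the reactant end of the path at ωB97M-V/def2-TZVP//B3LYP-D3(BJ)/def2-SVP in the gas phase came out 18.5 kcal/mol too low.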